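In the reaction `Fc1cccc([CH2:8][OH:9])c1.C[N:4]=[CH2:6]>>Fc1cccc([CH:8]=[O:9])c1.C[NH:4][CH3:6]`, the carbon that gives up hydrogen, C8, carries three groups of interest: the hydroxyl oxygen O9, the hydrogen H8 and a benzene ring. That ring bears a fluorine meta to C8, and neither the fluorine nor any ring carbon stands among the atoms with labels. The partner is a small imine, `[CH2:6]=[N:4]C`: N4 carries a methyl group and is double-bonded to C6, a methylene end with no further substituent.

As drawn, from left to right, this step is an uncatalysed transfer of two hydrogens from an alcohol to an imine.

Reading the two sides against each other, two bonds must break, H8-C8 and O9-H9, and two must form, H8-C6 and H9-N4. H8 passes from carbon to carbon, and H9 passes from oxygen to nitrogen. C8-O9 rises to a double bond, and C6-N4 drops to a single bond, which leaves an aldehyde and a secondary amine on the right.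

The saddle point of this step and the minima on both sides were optimised at B3LYP-D3(BJ)/def2-SVP. Every other level discussed here is a single point on those geometries. Two questions are open at this stage. How high does the saddle point stand above the separated alcohol and imine? And how far does that number differ from one level to another? The discussion stays with this one saddle point, and each number belongs to the level that it names.

Here the level is B3LYP-D3(BJ)/def2-SVP in the gas phase, energies are told in electronic energy and a barrier is measured from the separated molecules, save where something else is named. For the alcohol and the imine, the calculation places the saddle point at a 15.6 kcal/mol barrier in electronic energy above the separated molecules at B3LYP-D3(BJ)/def2-SVP in the gas phase. Beside that barrier stands a -12.4 kcal/mol reaction energy in electronic energy between the separate, relaxed molecules of the two sides at B3LYP-D3(BJ)/def2-SVP in the gas phase.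

Take now the two levels that keep the basis set of the geometry's own level. The first of them yields a 21.0 kcal/mol barrier in electronic energy above the separated molecules at B3LYP/def2-SVP//B3LYP-D3(BJ)/def2-SVP in the gas phase. Beside that barrier stands a -12.6 kcal/mol reaction energy in electronic energy between the separate, relaxed molecules of the two sides at B3LYP/def2-SVP//B3LYP-D3(BJ)/def2-SVP in the gas phase. Set against B3LYP-D3(BJ)/def2-SVP, B3LYP/def2-SVP//B3LYP-D3(BJ)/def2-SVP raises the barrier, counted from the separated molecules, by 5.4 kcal/mol; both barriers are in electronic energy in the gas phase.

The second brings in another functional, and the calculation arrives at a 14.0 kcal/mol barrier in electronic energy above the separated molecules at PBE0-D3(BJ)/def2-SVP//B3LYP-D3(BJ)/def2-SVP in the gas phase. For the two sides of the reaction there is a -12.4 kcal/mol reaction energy in electronic energy between the separate, relaxed molecules of the two sides at PBE0-D3(BJ)/def2-SVP//B3LYP-D3(BJ)/def2-SVP in the gas phase. Set against B3LYP-D3(BJ)/def2-SVP, PBE0-D3(BJ)/def2-SVP//B3LYP-D3(BJ)/def2-SVP lowers the barrier, counted from the separated molecules, by 1.6 kcal/mol; both barriers are in electronic energy in the gas phase.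

One level remains, and it changes both the functional and the basis set. Its single points give a 24.0 kcal/mol barrier in electronic energy above the separated molecules at ωB97X-D/6-311+G(d,p)//B3LYP-D3(BJ)/def2-SVP in the gas phase. The two sides of the reaction stand apart by a -11.0 kcal/mol reaction energy in electronic energy between the separate, relaxed molecules of the two sides at ωB97X-D/6-311+G(d,p)//B3LYP-D3(BJ)/def2-SVP in the gas phase. Set against B3LYP-D3(BJ)/def2-SVP, ωB97X-D/6-311+G(d,p)//B3LYP-D3(BJ)/def2-SVP raises the barrier, counted from the separated molecules, by 8.4 kcal/mol; both barriers are in electronic energy in the gas phase.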